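In `C/[C:6](O)=[CH:5]\[C:4](O)=[CH:7]/N>>C[C@@:6]1(O)[CH:5]=[C:4](O)[C@@H:7]1N`, a hydroxyl group and a methyl group sit on C6, a hydroxyl group sits on C4, an amino group sits on C7, and C5 and C7 each carry one hydrogen. This step is classed by the bonds that change in it: a carbon-carbon bond forms, a carbon-carbon single bond becomes a double bond and two carbon-carbon double bonds become single bonds; the other members are steps that start from one molecule, taken from a public data set and computed anew, that share this pattern. In the steps of one class the same bonds change and the same ones share an atom; the members have at most 10 non-hydrogen atoms. The reactant is an open chain of four carbons, C6, C5, C4 and C7, in which the double bonds C6-C5 and C4-C7 are joined through the single bond C4-C5. Across C6-C5 the methyl group stands cis to C4, and across C4-C7 the amino group stands cis to C5. The two ends of the chain, C6 and C7, become bonded: C6-C7 forms. C6-C5 drops to a single bond, C4-C7 drops to a single bond, and C4-C5 rises to a double bond. At the saddle point the reacting atoms C4, C5, C6 and C7 form a ring of four atoms. The product is a four-membered carbon ring with its one double bond between C4 and C5; C6 now bears the methyl group, the hydroxyl group and two ring bonds, and C7 bears the amino group, a hydrogen and two ring bonds. Both barriers count from the minimum at the reactant end of the path, at B3LYP-D3(BJ)/def2-SVP in the gas phase, with geometries and harmonic frequencies of that level; in this class one molecule passes through the saddle point. Vibrations keep half a quantum each even at absolute zero: the zero-point energy; its change on the way to the saddle point goes into the barrier. This step's barrier: 41.2 kcal/mol in electronic energy, 40.4 kcal/mol with zero-point energy; the correction is -0.8 kcal/mol. Among 344 steps of this class the correction runs from -1.8 kcal/mol to -0.8 kcal/mol in four cases of five, with -1.3 kcal/mol as its median; the step told here lies at the upper end of that range. To estimate a further step of this class, take 1.3 kcal/mol off its electronic barrier and expect to be within 0.5 kcal/mol, as for at least four in five counted steps. 41.2 kcal/mol less 1.3 kcal/mol leaves 39.9 kcal/mol; computed: 40.4 kcal/mol; the gap, 0.5 kcal/mol, lies inside the margin.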